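What the forecaster could see was the two drawn molecules, the bonds that change, and the question; what it lacked was every number of the calculation. The drawn reaction is `C[C:4]#[N+:9][O-:7].CC(=O)/[CH:1]=[CH:8]/C(F)(F)F>>CC(=O)[C@@H:1]1[O:7][N:9]=[C:4](C)[C@H:8]1C(F)(F)F`. In naming the reactants, partner A is `C[C:4]#[N+:9][O-:7]`, which bears C4, O7 and N9, and partner B is `CC(=O)/[CH:1]=[CH:8]/C(F)(F)F`, which bears C1 and C8. In partner A the carbon C4 bears a methyl group and is triply bonded to N9, which carries the formal positive charge, and O7 carries the formal negative one. In partner B the acetyl group stands on C1 and the trifluoromethyl group on C8. The bond C4-C8 forms and the bond O7-C1 forms, so a ring closes around C1, O7, N9, C4 and C8. The product `CC(=O)[C@@H]1ON=C(C)[C@H]1C(F)(F)F` holds these five atoms as a ring.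

From these structures the forecaster reasoned that both ends of the alkene are depleted of electrons by their substituents, and that the main interaction would be donation from the dipole into the empty orbital of the alkene. It thought that the acetyl group would concentrate the accepting character on C8, and it mistook the dipole carbon for the better donor of the two termini, which in a nitrile oxide is the oxygen. The forecaster concluded that the carbon-carbon contact should be the tighter one at the saddle point, while the carbon-oxygen contact should stay clearly longer. The forecaster assumed that the conjugation of the carbonyl group with the double bond would persist in the s-cis arrangement, and it expected this to hold the activation down. It reasoned that a doubly activated alkene and a strong release of energy should place the saddle point toward the reactant side. Counted from the complex of the two partners, the barrier was expected to be low but still appreciable.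

The calculated geometry comes first. At the saddle point, where the reacting atoms form a ring of five atoms, the optimised structure has a C4-C8 distance of 2.18 Å at the transition state. On that distance, the forecast of 2.18 Å for C4-C8 was exactly right, which counts as a hit. The second contact is found with an O7-C1 distance of 2.29 Å. The forecast of 2.42 Å for O7-C1 was 0.13 Å too long, which counts as a hit. For reference, the finished ring shows a C4-C8 distance of 1.52 Å at the product end of the path and an O7-C1 distance of 1.44 Å.

How far has the bonding changed at that geometry? A convention is needed here: the charges are IAO charges and the bond orders are of Wiberg's kind, in the IAO basis, at B3LYP-D3(BJ)/def2-SVP. For the carbon-carbon contact, C4-C8 has covered 32% of the way to its product bond order at the transition state. For the other contact, O7-C1 has covered 23% of the way to its product bond order. Within the two partners, the computed structure retains a C4-N9 bond order of 2.12 and a C8-C1 bond order of 1.56. As to where the saddle point lies along the path, the blind forecast that the transition state would be early holds: the saddle point is early.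

The energies remain. Throughout, the level is PBE0-D3(BJ)/def2-TZVP//B3LYP-D3(BJ)/def2-SVP in the gas phase and the energies are given in electronic energy, unless something else is named; a barrier is counted from the complex of the two partners. The frontier orbitals bear on the direction of donation: the gap from the HOMO of partner B to the LUMO of partner A at B3LYP-D3(BJ)/def2-SVP, 8.2 eV, is larger than the gap from the HOMO of partner A to the LUMO of partner B at B3LYP-D3(BJ)/def2-SVP, 4.5 eV. A partition of the climb is available from the separated molecules: the 17.3 kcal/mol of electronic energy to distort partner A, the 6.1 kcal/mol of electronic energy to distort partner B and the electronic interaction energy of -21.2 kcal/mol between them add up to the barrier of 2.2 kcal/mol in electronic energy above the separated molecules at B3LYP-D3(BJ)/def2-SVP in the gas phase. Between the ends of the path the calculation finds a reaction energy of -40.5 kcal/mol in electronic energy between the minima at the two ends of the path at PBE0-D3(BJ)/def2-TZVP//B3LYP-D3(BJ)/def2-SVP in the gas phase. The climb itself comes out as a barrier in electronic energy above the complex of the two partners at PBE0-D3(BJ)/def2-TZVP//B3LYP-D3(BJ)/def2-SVP in the gas phase that comes to 12.1 kcal/mol. Regarding this height, the blind forecast of 12.5 kcal/mol for the barrier in electronic energy above the complex of the two partners at PBE0-D3(BJ)/def2-TZVP//B3LYP-D3(BJ)/def2-SVP in the gas phase was 0.4 kcal/mol too high, which counts as a hit.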